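`C[C:5](C[NH:7][NH2:3])=[O:8]`

The carbonyl carbon C5 carries a methyl group and a methylene group, and its oxygen O8 is bound to nothing else. The methylene group leads to N7, which bears the hydrogen H7 and is joined to the terminal nitrogen N3. N3 bears two hydrogens, and one of them is H3. On the other side of the reaction, N3 keeps one hydrogen, and C5 carries the former H7 and a hydroxyl group whose hydrogen is H3. The reaction as drawn is `C[C:5](C[NH:7][NH2:3])=[O:8]>>[H]/[N:3]=[N:7]/C[CH:5](C)[OH:8]`.

Which bonds must change? C5-H7 forms and O8-H3 forms; N7-H7 breaks and N3-H3 breaks. N7-N3 rises to a double bond and C5-O8 drops to a single bond.

What should happen to the two hydrogens, and in what sequence? The forecaster pictured H3 going to O8 as a proton-like move and H7 going to C5 as a hydride-like move. It reasoned that the move of H3 would be geometrically comfortable and that O8 would be the most basic acceptor. N3-H3 should therefore loosen first. The move of H7 was expected to go through a tight arrangement of atoms and to finish only once charge had built up on nitrogen and oxygen. The forecaster concluded that N7-H7 would lag behind N3-H3. Beyond the single saddle it expected a second, distinct phase of hydrogen transfer, a path in two stages.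

Where should the top of the path lie, and how high should it be? The forecaster argued that making the diazene unit would cost more than the reduction of the ketone would return, so the transition state should sit late. The tight arrangement and the loss of two nitrogen-hydrogen bonds without catalytic help should make the barrier high.

What does the top of the path look like? In what follows, barriers are counted from the minimum at the reactant end of the path; unless something else is named they are given in electronic energy, in the gas phase, at B3LYP-D3(BJ)/def2-SVP. Throughout, by bond order is meant the Wiberg bond order in the IAO basis, by charge the IAO charge. At the saddle point the reacting atoms C5, H7, N7, N3, H3 and O8 form a ring of six atoms. The bonds to watch are the four that reach H7 and H3. In the calculation, at 47% of the stretch of the path in which the bonds change the electronic energy at B3LYP-D3(BJ)/def2-SVP in the gas phase is 59.7 kcal/mol above the minimum at the reactant end of the path, with C5-H7 at 1.33 Å (bond order 0.52), O8-H3 at 1.56 Å (0.19), N7-H7 at 1.56 Å (0.33), N3-H3 at 1.09 Å (0.71). Pair by pair, at the transition state, N3-H3 is less advanced than N7-H7, and at the transition state, C5-H7 is further along than O8-H3. N3-H3 and O8-H3 are about equally far along at the transition state.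

How far into the bond changes does this saddle stand? The transition state lies at 47% of the stretch of the path in which the bonds change. The blind forecast that the transition state would be late does not hold: judged by how far the bond changes have come, the transition state is central.

What does the climb to this point cost? The calculation gives a barrier in electronic energy above the minimum at the reactant end of the path at B3LYP-D3(BJ)/def2-SVP in the gas phase that comes to 59.7 kcal/mol. Beside it stands a barrier in electronic energy above the minimum at the reactant end of the path at ωB97M-V/def2-TZVP//B3LYP-D3(BJ)/def2-SVP in the gas phase that comes to 66.7 kcal/mol. As to the height, the blind forecast of 50.0 kcal/mol for the barrier in electronic energy above the minimum at the reactant end of the path at B3LYP-D3(BJ)/def2-SVP in the gas phase lies 9.7 kcal/mol under the calculated value.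

Do the four bonds change together, or one after the other? Around H7, N7-H7 reaches half of its change at 42% of the stretch of the path in which the bonds change, and C5-H7 reaches half of its change at 44% of that stretch. Along the path N7-H7 and C5-H7 change together. Around H3, N3-H3 reaches half of its change at 65% of the stretch of the path in which the bonds change, and O8-H3 reaches half of its change at 65% of that stretch. Across the two hydrogens, along the path N7-H7 changes before O8-H3, and along the path C5-H7 changes before N3-H3. The sequence of the two nitrogen-hydrogen bonds: the blind forecast that N3-H3 would change before N7-H7 along the path does not hold: along the path N3-H3 lags behind N7-H7. Seen as a whole, the forecast that the path would run in two stages does not hold: the path runs in one stage.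

What do the atoms look like on the far side of the saddle? The same four bonds are the ones to read. On that side, at 98% of the stretch of the path in which the bonds change the electronic energy at B3LYP-D3(BJ)/def2-SVP in the gas phase is 25.3 kcal/mol above the minimum at the reactant end of the path, with C5-H7 at 1.10 Å (bond order 0.89), O8-H3 at 0.99 Å (0.74), N7-H7 at 2.04 Å (0.03), N3-H3 at 1.73 Å (0.13).

The point at 98% of that stretch is not the path's end: its energy stands 15.8 kcal/mol above the minimum at the product end of the path. The step comes out with a reaction energy in electronic energy between the minima at the two ends of the path at B3LYP-D3(BJ)/def2-SVP in the gas phase that comes to 9.5 kcal/mol.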